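`COC(=O)[N-:2][N+:5](C)=[CH2:1].CC[C:9]#[C:4]C`

Which bonds have to be made, and which have to change? Keep four pairs of atoms in view, C1-C4, N2-C9, C1-N5 and C4-C9, as you read the reaction as drawn: `COC(=O)[N-:2][N+:5](C)=[CH2:1].CC[C:9]#[C:4]C>>CC[C:9]1=[C:4](C)[CH2:1][N:5](C)[N:2]1C(=O)OC`. As drawn, from left to right, this step is a 1,3-dipolar cycloaddition of an azomethine imine to an alkyne.

Take the left-hand molecule. What is it built on? A chain of three atoms: C1, N5 and N2. C1 is a methylene end with two hydrogens, double-bonded to N5. N5 carries a methyl group and the formal positive charge. N2 is bonded to N5, carries the formal negative charge and bears a methoxycarbonyl group. And the partner? It is an alkyne of five carbons, with the triple bond between C4 and C9. C4 bears a methyl group and C9 an ethyl group, so the two ends of the triple bond differ.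

Now, which atom meets which? As drawn, the two ends of the chain bond to the two ends of the triple bond. C1 bonds to C4, the carbon with the methyl group, and N2 bonds to C9, the carbon with the ethyl group. That gives you the two bonds that form: C1-C4 and N2-C9. And what has to break? Nothing outright, as no bond is lost altogether. C1-N5 drops to a single bond, and C4-C9 becomes a double bond. The two nitrogens stay bonded to each other.

What is new in the product? A five-membered ring, with the double bond C4-C9 inside it and no formal charge left on either nitrogen. C1 now bears C4 in place of its double bond to N5, and N2 bears C9 beside its methoxycarbonyl group.

In this class two molecules meet at the saddle point; level, geometries and harmonic frequencies: B3LYP-D3(BJ)/def2-SVP; ideal gases, 298.15 K, 1 atm each; barriers count from the separated molecules. From electronic to Gibbs free energy a barrier adds three changes: zero-point energy, thermal enthalpy, and entropy times minus the temperature. In electronic energy 3.6 kcal/mol, in free energy 18.6 kcal/mol: this reaction's correction comes to +15.0 kcal/mol. The entropy term alone comes to +14.3 kcal/mol: at the saddle point two molecules move as one unit, and free motion has turned into vibration. 54 reactions of the class are counted: their median correction is +13.2 kcal/mol, and four of five run from +11.7 kcal/mol to +15.0 kcal/mol; here it lies at the upper end of that range. Among these reactions a correction of +13.2 kcal/mol brought the electronic barrier to the one in free energy, within a margin of 1.8 kcal/mol, in at least four cases in five. Here: 16.8 kcal/mol by the sum, 18.6 kcal/mol by the calculation: 1.8 kcal/mol apart, inside the margin.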